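`c1cc([C@H:2]([CH:1]=[CH2:3])[O:8][C:9]#[N:6])co1`

The carbon C2 of `[CH2:3]=[CH:1][C@H:2]([O:8][C:9]#[N:6])c1ccoc1` is a stereocentre that carries one hydrogen, a furan ring joined through a ring carbon that is not bonded to the ring oxygen, a vinyl group and the oxygen O8 of a cyanate group. The reaction as drawn, with its reacting atoms labelled, is `c1cc([C@H:2]([CH:1]=[CH2:3])[O:8][C:9]#[N:6])co1>>c1cc(/[CH:2]=[CH:1]/[CH2:3][N:6]=[C:9]=[O:8])co1`. The step drawn here, read from left to right, is a [3,3]-sigmatropic rearrangement of an allylic cyanate or thiocyanate to an isocyanate or isothiocyanate. The vinyl group consists of C1, which bears one hydrogen, and the terminal methylene carbon C3, and these two atoms are joined by a double bond. The cyanate group links O8 by a single bond to C9, and C9 by a triple bond to the terminal nitrogen N6. The furan ring has five atoms, one of them oxygen, and all of its bonds are the same on both sides of the arrow. Both sides hold the same atoms, and one molecule turns into one molecule. Between the two ends of the chain, N6-C3 forms, and O8-C2 breaks. Four further bonds change their order. C9-O8 rises to a double bond, and N6-C9 drops from a triple to a double bond. C2-C1 rises to a double bond, and C1-C3 drops to a single bond. At the saddle point the reacting atoms O8, C2, C1, C3, N6 and C9 form a ring of six atoms. The product `[O:8]=[C:9]=[N:6][CH2:3]/[CH:1]=[CH:2]/c1ccoc1` is an isocyanate: its new carbon-carbon double bond, drawn trans, carries the furan ring at C2, and the methylene carbon C3 now bears the nitrogen N6. The stereocentre at C2 is gone. The geometries come from B3LYP-D3(BJ)/def2-SVP; the barriers, electronic energies in the gas phase, count from the reactant at its lowest located minimum. This step's barrier is 9.1 kcal/mol at B3LYP-D3(BJ)/def2-SVP and 6.2 kcal/mol at B3LYP-D3(BJ)/def2-TZVP: it moves by -2.9 kcal/mol. That move has a median of -2.1 kcal/mol in its class (165 steps computed alike) and runs from -2.6 kcal/mol to -0.8 kcal/mol in eight of ten: this step lies under the lower end of that span. What to allow for on a next step of this class computed alike: 1.3 kcal/mol around the barrier at B3LYP-D3(BJ)/def2-SVP with the class's median added, as in eight of ten or more of these steps. For this step the sum is 7.0 kcal/mol and the barrier at B3LYP-D3(BJ)/def2-TZVP 6.2 kcal/mol: 0.8 kcal/mol apart, within the allowance; the allowance is the longer of the span's two sides, so a step beyond the span's nearer end can still lie within the allowance; with nothing added the two barriers lie 2.9 kcal/mol apart; this step is itself among the 165 steps counted. With the geometries unchanged, a better level, ωB97M-V/def2-TZVP, gives this step a barrier of 14.6 kcal/mol.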